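How far does the barrier of this step differ from one level of theory to the next?

Two bonds have to be made in `[CH:5]#[N+:9][S-:8].COC(=O)[C:1]#[C:3]C(C)(C)C>>COC(=O)[c:1]1[cH:5][n:9][s:8][c:3]1C(C)(C)C`: C5-C1 and S8-C3. Nothing has to be broken outright, yet C5-N9 and C1-C3 are drawn as triple bonds on the left and stand inside a ring on the right. Let us read the partners slowly. In the left-hand molecule, C5 carries a hydrogen and is triply bonded to N9, which bears the positive formal charge, and S8 at the far end bears the negative one. In the other partner, C1 carries the ester group and C3 carries the tert-butyl group. C5 has to bond to C1, and S8 has to bond to C3. The product is a ring of five atoms, with the ester group and the tert-butyl group on neighbouring ring carbons.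

The step drawn here, read from left to right, is a 1,3-dipolar cycloaddition of a nitrile sulfide to an alkyne.

Now to your question. The saddle point and the minima on both sides were optimised at B3LYP-D3(BJ)/def2-SVP, and every other level here is a single point on those geometries. The structures stay as they are; only the way of getting the energy changes. What does a change of basis set do to the barrier? What does the dispersion term do? What happens when both change at once? And how high is the barrier at each level?

What follows is electronic energy at B3LYP-D3(BJ)/def2-SVP in the gas phase wherever nothing else is named, with each barrier counted from the separated molecules.

Take the basis set to begin with, and keep the dispersion term in place. In electronic energy in the gas phase, the change from B3LYP-D3(BJ)/def2-SVP to B3LYP-D3(BJ)/6-31G(d)//B3LYP-D3(BJ)/def2-SVP moves the barrier, counted from the separated molecules, by 0.1 kcal/mol, which counts as about the same.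

Next comes the dispersion term, with the basis set of the geometry's own level. At B3LYP-D3(BJ)/def2-SVP, in electronic energy, the D3(BJ) dispersion term lowers the barrier, counted from the separated molecules, by 8.1 kcal/mol.

Now change both: the dispersion term goes and the basis set is swapped. In electronic energy in the gas phase, the change from B3LYP-D3(BJ)/def2-SVP to B3LYP/6-31G(d)//B3LYP-D3(BJ)/def2-SVP raises the barrier, counted from the separated molecules, by 8.3 kcal/mol.

With the shifts in hand, we can turn to the barriers themselves, in the same order. The calculation starts us with a barrier of 3.1 kcal/mol in electronic energy above the separated molecules at B3LYP-D3(BJ)/def2-SVP in the gas phase. Next stands a barrier of 3.2 kcal/mol in electronic energy above the separated molecules at B3LYP-D3(BJ)/6-31G(d)//B3LYP-D3(BJ)/def2-SVP in the gas phase. Then comes a barrier of 11.2 kcal/mol in electronic energy above the separated molecules at B3LYP/def2-SVP//B3LYP-D3(BJ)/def2-SVP in the gas phase. The last of the four is a barrier of 11.4 kcal/mol in electronic energy above the separated molecules at B3LYP/6-31G(d)//B3LYP-D3(BJ)/def2-SVP in the gas phase.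

There is one more quantity to read at the same four levels: the energy between the two sides of the step. Here the computed starting entry is a reaction energy of -88.0 kcal/mol in electronic energy between the separate, relaxed molecules of the two sides at B3LYP-D3(BJ)/def2-SVP in the gas phase. Next stands a reaction energy of -88.9 kcal/mol in electronic energy between the separate, relaxed molecules of the two sides at B3LYP-D3(BJ)/6-31G(d)//B3LYP-D3(BJ)/def2-SVP in the gas phase. Then comes a reaction energy of -77.7 kcal/mol in electronic energy between the separate, relaxed molecules of the two sides at B3LYP/def2-SVP//B3LYP-D3(BJ)/def2-SVP in the gas phase. The last of the four is a reaction energy of -78.6 kcal/mol in electronic energy between the separate, relaxed molecules of the two sides at B3LYP/6-31G(d)//B3LYP-D3(BJ)/def2-SVP in the gas phase.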